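The first molecule, `CC/[CH:9]=[N+:7](/C)[O-:6]`, carries an ethyl group on C9, a methyl group on N7 and a formal negative charge on O6, next to the formal positive charge on N7. The second, `FC(F)(F)[C:5]#[CH:4]`, has a trifluoromethyl group on C5 and only a hydrogen on C4.

What has to happen to reach `CC[C@@H:9]1[N:7](C)[O:6][CH:4]=[C:5]1C(F)(F)F`? The bonds C9-C5 and O6-C4 form. C9-N7 drops to a single bond, and C5-C4 drops to a double bond. The trifluoromethyl group ends up next to the carbon that bears the ethyl group. At the saddle point the reacting atoms form a ring of five atoms.

How high would the climb be, judged from the drawings alone? The forecaster reasoned that the trifluoromethyl group pulls electrons from the alkyne and that O6 would therefore seek the carbon one position away from that group. It expected this pairing to keep the barrier down. It also expected the ethyl and methyl groups, close to the trifluoromethyl group at the new carbon-carbon bond, to push the barrier up somewhat. For the reaction energy, the forecaster argued that two pi bonds would be traded for two sigma bonds, and that using up a triple bond should release a great deal of energy.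

A convention comes before any energy: what follows is electronic energy at ωB97M-V/def2-TZVP on geometries from B3LYP-D3(BJ)/def2-SVP in the gas phase wherever nothing else is named, with each barrier counted from the separated molecules. For this saddle point the calculation finds a barrier of 7.3 kcal/mol in electronic energy above the separated molecules at ωB97M-V/def2-TZVP//B3LYP-D3(BJ)/def2-SVP in the gas phase. The blind forecast of 15.0 kcal/mol for the barrier in electronic energy above the separated molecules at ωB97M-V/def2-TZVP//B3LYP-D3(BJ)/def2-SVP in the gas phase came out 7.7 kcal/mol too high. On the energy of the whole step, the blind forecast of -45.0 kcal/mol for the reaction energy in electronic energy between the separate, relaxed molecules of the two sides at ωB97M-V/def2-TZVP//B3LYP-D3(BJ)/def2-SVP in the gas phase came out 12.9 kcal/mol too high.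

Which other numbers describe the same saddle point? Zero-point energy is the vibrational energy that a molecule keeps even in its lowest state. With it included, the result is a barrier of 8.3 kcal/mol in electronic energy with zero-point energy above the separated molecules at ωB97M-V/def2-TZVP//B3LYP-D3(BJ)/def2-SVP in the gas phase. In the next kind of energy, the climb comes out as a barrier of 8.0 kcal/mol in enthalpy above the separated molecules at ωB97M-V/def2-TZVP//B3LYP-D3(BJ)/def2-SVP in the gas phase. The free energy brings a barrier of 19.8 kcal/mol in free energy (harmonic, 1 atm) above the separated molecules at ωB97M-V/def2-TZVP//B3LYP-D3(BJ)/def2-SVP in the gas phase. Treating the low modes differently gives a barrier of 20.9 kcal/mol in free energy (low modes after Grimme, 1 atm) above the separated molecules at ωB97M-V/def2-TZVP//B3LYP-D3(BJ)/def2-SVP in the gas phase. Changing the standard state as well leaves a barrier of 19.0 kcal/mol in free energy (low modes after Grimme, 1 M) above the separated molecules at ωB97M-V/def2-TZVP//B3LYP-D3(BJ)/def2-SVP in the gas phase.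

What do other levels make of the same geometries? Set side by side, on the geometries optimised at B3LYP-D3(BJ)/def2-SVP, the saddle point's and those of the minima on both sides, the barrier in electronic energy above the separated molecules in the gas phase comes to 2.3 kcal/mol at B3LYP-D3(BJ)/def2-SVP, 3.8 kcal/mol at M06-2X/6-31G(d), 5.7 kcal/mol at PBE0-D3(BJ)/def2-TZVP, 7.5 kcal/mol at ωB97X-D/6-311+G(d,p) and 7.3 kcal/mol at ωB97M-V/def2-TZVP.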